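Let us put the step on the board: `[N:3]1(Cc2c(on[n+]2-c2ccc(C)cc2)[O-])CCNCC1.C[CH2:9][Br:7]>>C[CH2:9][N+:3]1(Cc2c([O-])on[n+]2-c2ccc(C)cc2)CCNCC1.[Br-:7]`. We read the left side. N3 is a ring nitrogen of the piperazine, and it carries three carbons: two ring methylenes and the methylene that links it to the five-membered ring with its formal positive and negative charges. The other piperazine nitrogen bears a hydrogen. C9 is the methylene of the bromoethane, and it carries a methyl group and Br7. On the right, N3-C9 forms, C9-Br7 breaks, N3 has a formal positive charge, and Br7 stands as bromide.

In kind, the step is a substitution of halide by a tertiary amine.

How high is the saddle point between these two sides? One saddle point can carry several barriers, so which kind of energy and which zero belongs to each number we write down?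

The origin of both energies and geometries is the neural network potential OrbMol v2. On this board, barriers start from the separate molecules, as gas-phase electronic energy, unless said otherwise. The step carries a barrier that comes to 18.2 kcal/mol above the separated molecules, in electronic energy. The path started from a single initial conformer.

What do we write when we leave the bare electronic energy for free energy? One term needs a word here: low modes after Grimme means that each vibration's entropy lies between that of a harmonic oscillator and that of a free rotor, nearer the rotor the softer the vibration, while zero-point energy and enthalpy stay harmonic. With that treatment the calculation arrives at a barrier that comes to 33.6 kcal/mol above the separated molecules, in free energy (1 atm, 298 K, Grimme's treatment of low modes). Between the two kinds, free energy instead of electronic energy lifts the barrier from the separated molecules by 15.4 kcal/mol.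

Now the zero. Two partners can be counted from the isolated molecules or from the pair that they form. For the second zero the step has a barrier that comes to 25.3 kcal/mol above the partners' complex, in electronic energy. Counting from the complex of the two partners instead of the separated molecules puts 7.1 kcal/mol on the electronic barrier. In free energy the same saddle point stands at a barrier that comes to 26.5 kcal/mol above the partners' complex, in free energy. The potential aims to copy ωB97M-V in def2-TZVPD.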